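`FC(F)(F)[C:5]#[N+:6][S-:1].C[C:3]1=[CH:4]CCCC1=O>>C[C@@:3]12C(=O)CCC[C@@H:4]1[C:5](C(F)(F)F)=[N:6][S:1]2`

`C[C:5]#[N+:6][S-:1].C[C:3]1=[CH:4]CCCC1=O>>C[C:5]1=[N:6][S:1][C@:3]2(C)C(=O)CCC[C@H:4]12`

One class holds both reactions shown: taken from left to right as drawn, either one is a 1,3-dipolar cycloaddition of a nitrile sulfide to an alkene.

The single change between the two structures is the group on C5: a trifluoromethyl group in the trifluoromethyl member, a methyl group in the methyl member. On the left-hand side of each reaction stand two separate molecules. One is the nitrile sulfide, a chain of C5, N6 and S1 with a triple bond between C5 and N6, a positive charge on N6 and a negative charge on S1. The other is a six-membered ring ketone whose ring holds a carbon-carbon double bond between C3 and C4. On the right-hand side stands a single molecule with two rings. In both members the right-hand side has two bonds that the left-hand side lacks: C5-C4 forms and S1-C3 forms. They close a new five-membered ring of S1, N6, C5, C4 and C3, fused to the six-membered ring along C3-C4. No bond is gone altogether. C4-C3 drops to a single bond, C5-N6 is drawn double on the right-hand side, and the two formal charges are gone. The changed group sits on C5 on both sides, directly on an atom whose bonds change. On the left-hand side C5 carries it beside N6; on the right-hand side C5 carries it as a ring atom between N6 and C4.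

Both reaction energies are defined alike: the difference between the separate, relaxed molecules of the two sides, with the left-hand side subtracted; what is compared throughout is the reaction energy at B3LYP-D3(BJ)/def2-SVP in the gas phase; reactants and products keep the structures optimised at B3LYP-D3(BJ)/def2-SVP, where their harmonic frequencies are computed as well; a difference of 1.0 kcal/mol or less is too close to call; above that, the lower reaction energy is the more negative or less positive one; each free energy is that of ideal gases at 1 atm and 298.15 K; where two molecules become one, the free motion of two is traded for vibration in one, and the entropy so lost puts the reaction energy in free energy above the electronic one. In electronic energy, -48.4 kcal/mol is computed as the reaction energy of the trifluoromethyl member, -38.2 kcal/mol as that of the methyl member; the two differ by 10.2 kcal/mol, with the trifluoromethyl member the lower. For the reaction energy in free energy the calculation returns -30.2 kcal/mol for the trifluoromethyl member and -21.1 kcal/mol for the methyl member: a difference of 9.1 kcal/mol, and the trifluoromethyl member lies lower. The difference, the methyl member's reaction energy less the trifluoromethyl member's, is what a formal exchange would cost or give: the methyl member's reaction forwards together with the trifluoromethyl member's backwards. The shifts from electronic energy to free energy are +18.2 kcal/mol (the trifluoromethyl member) and +17.1 kcal/mol (the methyl member); with its sign, the difference is +10.2 kcal/mol before and +9.1 kcal/mol after the change, 1.1 kcal/mol apart. The count for this class covers 1,131 pairs built from 621 reactions: this change of the kind of energy shifts a reaction energy by 17.4 kcal/mol and the difference within a pair by 0.7 kcal/mol, median sizes; in eight pairs out of ten the difference changes by at most 1.4 kcal/mol; for the 879 pairs that can be ranked in electronic energy, the ranking in free energy is the same in 802, reversed in none and too close to call in 77; that count includes this pair. For one more pair from the class, the difference in electronic energy serves as the estimate in free energy, to within 1.4 kcal/mol eight times out of ten; of the 879 ranked pairs the ranking survives in 802; the 0.7 kcal/mol of a difference compares with 17.4 kcal/mol for a reaction energy on its own: at least double; the accuracy of the harmonic treatment is not what these counts test. In this pair the difference changes by 1.1 kcal/mol, within the rule's 1.4 kcal/mol; in electronic energy as in free energy, the lower reaction energy belongs to the trifluoromethyl member.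

How often such an estimate holds was counted on some computed cases of the class; for further cases it may hold less often.

The electronic reaction energies are better taken from ωB97M-V/def2-TZVP, which on the same geometries gives -57.3 kcal/mol for the trifluoromethyl member and -45.6 kcal/mol for the methyl member.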